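`C[C:2]([CH3:5])=[CH:7][N-:1][N+:8]#[C:9]c1cccc(F)c1`

What can the structures vouch for before any energy is named? C2 carries two methyl groups, and one of them is C5, which holds H5. C2 is double-bonded to C7, a carbon with one hydrogen, and C7 is joined to N1. N1 carries the negative formal charge, and its neighbour N8 carries the positive one. N8-C9 is drawn as a triple bond, and C9 bears a benzene ring with a fluorine in the meta position. From C5 through C2, C7, N1 and N8 to C9 runs a chain of six atoms. The step as drawn is `C[C:2]([CH3:5])=[CH:7][N-:1][N+:8]#[C:9]c1cccc(F)c1>>C[C:2](=[CH2:5])/[CH:7]=[N:1]\[N:8]=[CH:9]\c1cccc(F)c1`.

As drawn, from left to right, this step is a [1,6] shift of hydrogen from a methyl group, cis to the dipole on the far carbon of the vinyl group, to the nitrile carbon of an N-vinyl nitrile imine, giving an azine.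

This shift is one of two rival steps of this nitrile imine, and this calculation does not show it to beat the other, ring closure to a 4H-pyrazole.

Now read across the arrow. H5-C5 breaks and H5-C9 forms. C5-C2 rises to a double bond, and so does C7-N1. C2-C7 drops to a single bond. N8-C9 is drawn double on the right. C5 ends as a methylene end.

All of that is bookkeeping, and it carries no energy. What has to be known next? How high is the saddle point of this transfer, and does that figure survive a change of method? A barrier needs its terms stated. Here, the level is ωB97M-V/def2-TZVP//B3LYP-D3(BJ)/def2-SVP in the gas phase, the energies are given in electronic energy and a barrier is counted from the reactant at its lowest located minimum, unless something else is named. On those terms the saddle point stands at a barrier of 25.5 kcal/mol above the reactant at its lowest located minimum, in electronic energy at ωB97M-V/def2-TZVP//B3LYP-D3(BJ)/def2-SVP in the gas phase.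

Is that figure tied to one method? Level after level on the same structures (the saddle point and the minima on both sides, from B3LYP-D3(BJ)/def2-SVP), the barrier in electronic energy above the reactant at its lowest located minimum in the gas phase reads 25.1 kcal/mol at B3LYP-D3(BJ)/def2-SVP, 23.7 kcal/mol at B3LYP-D3(BJ)/6-31G(d), 25.1 kcal/mol at ωB97X-D/def2-SVP, 25.7 kcal/mol at ωB97X-D/def2-TZVP and 25.5 kcal/mol at ωB97M-V/def2-TZVP. What does each change amount to, measured from the level that produced the geometries? Taking them one at a time, set against B3LYP-D3(BJ)/def2-SVP, B3LYP-D3(BJ)/6-31G(d)//B3LYP-D3(BJ)/def2-SVP lowers the barrier, counted from the reactant at its lowest located minimum, by 1.4 kcal/mol; both barriers are in electronic energy in the gas phase. In the next pairing, set against B3LYP-D3(BJ)/def2-SVP, ωB97X-D/def2-SVP//B3LYP-D3(BJ)/def2-SVP moves the barrier, counted from the reactant at its lowest located minimum, by 0.0 kcal/mol: the two values count as about the same; both barriers are in electronic energy in the gas phase. In the final pairing, set against B3LYP-D3(BJ)/def2-SVP, ωB97X-D/def2-TZVP//B3LYP-D3(BJ)/def2-SVP moves the barrier, counted from the reactant at its lowest located minimum, by 0.6 kcal/mol: the two values count as about the same; both barriers are in electronic energy in the gas phase.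

One question remains: where does the step lead?

The step shows a reaction energy that comes to -30.4 kcal/mol between the minima at the two ends of the path, in electronic energy at ωB97M-V/def2-TZVP//B3LYP-D3(BJ)/def2-SVP in the gas phase. The same path shows a reaction energy that comes to -23.7 kcal/mol between the minima at the two ends of the path, in electronic energy at B3LYP-D3(BJ)/def2-SVP in the gas phase.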